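`N#C[C@H:9]1[C:6](=O)[CH:7]=[C:1]1c1ccoc1`

C9 carries a cyano group and one hydrogen, and it is bonded to the carbonyl carbon C6. C1 carries a furan ring, is doubly bonded to C7 and singly bonded to C9. C7 holds one hydrogen. The reactant is a four-membered ring. The reaction as drawn is `N#C[C@H:9]1[C:6](=O)[CH:7]=[C:1]1c1ccoc1>>N#C/[CH:9]=[C:1](/c1ccoc1)[CH:7]=[C:6]=O`.

What has to change? C6-C9 breaks. C1-C9 rises to a double bond and C6-C7 rises to a double bond, while C7-C1 drops to a single bond. The step drawn here, read from left to right, is an electrocyclic ring opening of a cyclobutenone to a vinylketene.

Which way should the energy go, and how high should the pass be? The forecaster reasoned that opening the four-membered ring would drive the reaction. It reasoned that a new conjugated system reaching the cyano group and the furan ring would help as well. The forecaster thought that the lost carbon-carbon sigma bond would count against the reaction, and that a ketene carbonyl would be less stabilised than a ketone carbonyl. The forecaster judged that the extra conjugation should tip the balance toward a downhill reaction. For the barrier, the forecaster reasoned that the four-membered ring would assist the opening. It thought that the cyano group on C9 would lower the barrier by stabilising the transition state as a pi acceptor. The furan ring on C1 should conjugate with the developing double bond.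

A barrier needs a definition before it can be trusted. Barriers are counted from the minimum at the reactant end of the path; unless something else is named they are given in electronic energy, in the gas phase, at ωB97M-V/def2-TZVP//B3LYP-D3(BJ)/def2-SVP. On that footing the calculation gives a 24.1 kcal/mol barrier in electronic energy above the minimum at the reactant end of the path at ωB97M-V/def2-TZVP//B3LYP-D3(BJ)/def2-SVP in the gas phase. For the height of the pass, the blind forecast of 27.0 kcal/mol for the barrier in electronic energy above the minimum at the reactant end of the path at ωB97M-V/def2-TZVP//B3LYP-D3(BJ)/def2-SVP in the gas phase came out 2.9 kcal/mol too high.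

Does that height stay put once vibration enters? With zero-point energy the step shows a 22.6 kcal/mol barrier in electronic energy with zero-point energy above the minimum at the reactant end of the path at ωB97M-V/def2-TZVP//B3LYP-D3(BJ)/def2-SVP in the gas phase. The enthalpy of activation is the enthalpy of the saddle point minus that of the reactant minimum, which puts thermal terms on top of the zero-point energy. For the enthalpy the calculation has a 22.6 kcal/mol barrier in enthalpy above the minimum at the reactant end of the path at ωB97M-V/def2-TZVP//B3LYP-D3(BJ)/def2-SVP in the gas phase. Free energy in the harmonic treatment comes next, with a 22.7 kcal/mol barrier in free energy (harmonic, 1 atm) above the minimum at the reactant end of the path at ωB97M-V/def2-TZVP//B3LYP-D3(BJ)/def2-SVP in the gas phase. Does the standard state matter? Harmonic free energy in the other standard state stands at a 22.7 kcal/mol barrier in free energy (harmonic, 1 M) above the minimum at the reactant end of the path at ωB97M-V/def2-TZVP//B3LYP-D3(BJ)/def2-SVP in the gas phase. And the low modes? Treated after Grimme, they give a 22.6 kcal/mol barrier in free energy (low modes after Grimme, 1 atm) above the minimum at the reactant end of the path at ωB97M-V/def2-TZVP//B3LYP-D3(BJ)/def2-SVP in the gas phase. The other standard state then gives a 22.6 kcal/mol barrier in free energy (low modes after Grimme, 1 M) above the minimum at the reactant end of the path at ωB97M-V/def2-TZVP//B3LYP-D3(BJ)/def2-SVP in the gas phase.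

How much depends on the functional and basis set? On the geometries optimised at B3LYP-D3(BJ)/def2-SVP, the saddle point's and those of the minima on both sides, the barrier in electronic energy above the minimum at the reactant end of the path in the gas phase comes to 21.3 kcal/mol at B3LYP-D3(BJ)/def2-SVP, 25.1 kcal/mol at M06-2X/6-31G(d), 24.4 kcal/mol at PBE0-D3(BJ)/def2-SVP, 24.8 kcal/mol at ωB97X-D/def2-TZVP and 24.1 kcal/mol at ωB97M-V/def2-TZVP. How far does each stand from the level that made the geometries? In electronic energy in the gas phase, the change from B3LYP-D3(BJ)/def2-SVP to M06-2X/6-31G(d)//B3LYP-D3(BJ)/def2-SVP raises the barrier, counted from the minimum at the reactant end of the path, by 3.8 kcal/mol. Likewise, in electronic energy in the gas phase, the change from B3LYP-D3(BJ)/def2-SVP to PBE0-D3(BJ)/def2-SVP//B3LYP-D3(BJ)/def2-SVP raises the barrier, counted from the minimum at the reactant end of the path, by 3.1 kcal/mol. Finally, in electronic energy in the gas phase, the change from B3LYP-D3(BJ)/def2-SVP to ωB97X-D/def2-TZVP//B3LYP-D3(BJ)/def2-SVP raises the barrier, counted from the minimum at the reactant end of the path, by 3.5 kcal/mol.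

Where does the step lead? The step has a reaction energy in electronic energy between the minima at the two ends of the path at B3LYP-D3(BJ)/def2-SVP in the gas phase that comes to -4.6 kcal/mol. It also has a reaction energy in electronic energy between the minima at the two ends of the path at ωB97M-V/def2-TZVP//B3LYP-D3(BJ)/def2-SVP in the gas phase that comes to -2.2 kcal/mol. The blind forecast of -4.0 kcal/mol for the reaction energy in electronic energy between the minima at the two ends of the path at ωB97M-V/def2-TZVP//B3LYP-D3(BJ)/def2-SVP in the gas phase came out 1.8 kcal/mol too low, which counts as a hit.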